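How high is the barrier when a ring carbon with an open valence attacks the terminal carbon of its own allyl group? The step as drawn is `FC(c1cccc(c1)C(NNC(c1c([c:9]ccn1)OC[CH:5]=[CH2:7])=O)=O)(F)F>>O=C(c1cccc(c1)C(F)(F)F)NNC(c1ncc[c:9]2[CH2:7][CH:5]COc12)=O`. The step is an attack of an aryl radical on an allyl group that makes a six-membered ring.

Take the left side of the drawing. C9 is a carbon of the nitrogen-containing ring; it carries no hydrogen and holds the open valence. The ring carbon next to it bears the oxygen of the allyl group. A methylene group links that oxygen to C5, and C5 is double-bonded to the terminal carbon C7. The chain with its two carbonyl groups, its nitrogen-nitrogen link and its benzene ring with the trifluoromethyl group stands on the ring carbon next to the ring nitrogen, and none of its bonds is drawn as changing.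

One bond forms: C7-C9. C7-C5 turns into a single bond, and in the product the open valence sits on C5. How long is the new bond at the saddle point, and how long is the old double bond there?

The reactant has C7-C5 of length 1.32 Å in the path's first minimum. The transition state shows C7-C9 at 2.31 Å at the saddle point and C7-C5 at 1.35 Å at the transition state. The product has C7-C9 of length 1.51 Å at the path's end and C7-C5 at 1.48 Å at the product end of the path.

What does it cost to reach that transition state, and where does the step finish? For the energies, numbers mean gas-phase free energy (298 K and 1 atm, low modes treated after Grimme), counted from the path's first minimum. The neural network potential OrbMol v2 provided the energies and geometries. The ring closure comes with a 5.9 kcal/mol barrier. On the product side stands a reaction energy that comes to -36.8 kcal/mol from one end of the path to the other. The path began from a single starting conformer. The potential aims to copy ωB97M-V/def2-TZVPD.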